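The question asks what happens along the path of `C[C:5](C#N)=[N+:6]=[N-:7].FC(F)(F)[C:2]#[N:9]>>C[C@@:5]1(C#N)[N:6]=[N:7][N:9]=[C:2]1C(F)(F)F`: which bonds change, where the transition state lies and how high the barrier stands.

Start with the groups. In `C[C:5](C#N)=[N+:6]=[N-:7]`, C5 carries a methyl group and a cyano group and is joined to N6, and N6 is joined to the end atom N7; the drawing puts a formal positive charge on N6 and a formal negative charge on N7. In `[N:9]#[C:2]C(F)(F)F`, C2 carries a trifluoromethyl group and is joined by a triple bond to N9, the end atom of that cyano group. The product `C[C@@:5]1(C#N)[N:6]=[N:7][N:9]=[C:2]1C(F)(F)F` holds a ring of five atoms. Going round it, the atoms run C5, N6, N7, N9, C2 and back to C5. C5 keeps its methyl group and its cyano group, and C2 keeps its trifluoromethyl group. The cyano group on C5 stays as it is in the drawing of the product.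

Reading the two sides against each other, two bonds form: C5-C2 and N7-N9. C5-N6 drops to a single bond. C2-N9 is triple on the left and double on the right.

As drawn, from left to right, this step is a 1,3-dipolar cycloaddition of a diazo compound to a cyano group.

For the path, energies are given in electronic energy at B3LYP-D3(BJ)/def2-SVP in the gas phase and a barrier is counted from the complex of the two partners, unless something else is named. For the changing bonds, the bond orders are of Wiberg's kind, in the IAO basis.

The atoms to look at on the climb are C5 with C2, and N7 with N9. In the calculation, 24% into the stretch of the path in which the bonds change, the electronic energy at B3LYP-D3(BJ)/def2-SVP in the gas phase stands at 14.5 kcal/mol above the complex of the two partners; C5-C2 is 2.30 Å long (bond order 0.17), N7-N9 is 2.43 Å long (0.11).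

The open matters now are the place of the transition state on the path and its height. Where does the transition state lie? The transition state comes at 45% of the stretch of the path in which the bonds change. How does it rate by the progress of C5-C2 and N7-N9? Early or late is judged here by the bond orders: on average the two forming bonds have come 37% of their way at the transition state (early under 40%, late over 60%), which makes it early; the place on the way, in per cent of the stretch, is a second measure. How high does it stand? The calculation gives an 18.5 kcal/mol barrier above the complex of the two partners, in electronic energy at B3LYP-D3(BJ)/def2-SVP in the gas phase. Beside it stands a 20.2 kcal/mol barrier above the complex of the two partners, in electronic energy at ωB97M-V/def2-TZVP//B3LYP-D3(BJ)/def2-SVP in the gas phase. The path runs in one stage.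

On the product side of the transition state, C5-C2 and N7-N9 are the bonds to read again. 77% into the stretch of the path in which the bonds change, the electronic energy at B3LYP-D3(BJ)/def2-SVP in the gas phase stands at 7.4 kcal/mol above the complex of the two partners; C5-C2 is 1.61 Å long (bond order 0.85), N7-N9 is 1.91 Å long (0.65).

The point at 77% of that stretch is not the path's end: its energy stands 11.3 kcal/mol above the minimum at the product end of the path. Over the whole step the calculation finds a reaction energy that comes to -3.9 kcal/mol between the minima at the two ends of the path, in electronic energy at B3LYP-D3(BJ)/def2-SVP in the gas phase.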